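The reaction as drawn is `FC(F)(F)[C:8]#[CH:7].C[B:5](Br)[Br:6]>>C[B:5](Br)/[CH:7]=[C:8](/C(F)(F)F)[Br:6]`. C8 of the alkyne carries the trifluoromethyl group and C7 carries a hydrogen; B5 carries a methyl group and two bromine atoms, one of which, Br6, is the atom that moves. On the right of the arrow, B5 stands on C7 and Br6 stands on C8, which keeps its trifluoromethyl group. So C7-B5 and C8-Br6 form, B5-Br6 breaks, and C7-C8 drops to a double bond.

The step drawn here, read from left to right, is a haloboration of an alkyne, boron and the halogen adding to one side over four centres.

One saddle point lies between these two ends. What number is its barrier? Is there one such number or several, and what separates them? Which kind of energy is meant, and which zero?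

What follows is electronic energy at ωB97M-V/def2-TZVP on geometries from B3LYP-D3(BJ)/def2-SVP in the gas phase, with each barrier counted from the separated molecules, wherever nothing else is named. The step has a 19.1 kcal/mol barrier above the separated molecules, in electronic energy at ωB97M-V/def2-TZVP//B3LYP-D3(BJ)/def2-SVP in the gas phase.

The bare electronic energy is the bottom of a ladder of kinds of energy. Its first rung is zero-point energy, which brings a 19.6 kcal/mol barrier above the separated molecules, in electronic energy with zero-point energy at ωB97M-V/def2-TZVP//B3LYP-D3(BJ)/def2-SVP in the gas phase. Enthalpy is the next rung, with a 19.2 kcal/mol barrier above the separated molecules, in enthalpy at ωB97M-V/def2-TZVP//B3LYP-D3(BJ)/def2-SVP in the gas phase. Free energy comes after it, with a 32.2 kcal/mol barrier above the separated molecules, in free energy (harmonic, 1 atm) at ωB97M-V/def2-TZVP//B3LYP-D3(BJ)/def2-SVP in the gas phase. A separate treatment of the low modes gives a 32.8 kcal/mol barrier above the separated molecules, in free energy (low modes after Grimme, 1 atm) at ωB97M-V/def2-TZVP//B3LYP-D3(BJ)/def2-SVP in the gas phase.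

The standard state of a free energy is the reference condition, a fixed pressure of gas or a fixed concentration of dissolved species, at which every molecule is counted. Passing from pressure to concentration as that reference gives a 30.3 kcal/mol barrier above the separated molecules, in free energy (harmonic, 1 M) at ωB97M-V/def2-TZVP//B3LYP-D3(BJ)/def2-SVP in the gas phase. With the low modes treated after Grimme, the step has a 30.9 kcal/mol barrier above the separated molecules, in free energy (low modes after Grimme, 1 M) at ωB97M-V/def2-TZVP//B3LYP-D3(BJ)/def2-SVP in the gas phase. The level that supplied the geometries has its own count of this step: at B3LYP-D3(BJ)/def2-SVP in the gas phase, free energy (low modes after Grimme, 1 M) in place of electronic energy raises the barrier, counted from the separated molecules, by 11.8 kcal/mol.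

From where is each of these barriers counted? Every value so far starts from the separated molecules. The two partners, however, meet in a complex at the reactant end of the path, and that minimum is a starting point of its own. Counted from the complex, the step has a 22.6 kcal/mol barrier above the complex of the two partners, in electronic energy at ωB97M-V/def2-TZVP//B3LYP-D3(BJ)/def2-SVP in the gas phase. The matching free energy is a 24.2 kcal/mol barrier above the complex of the two partners, in free energy (low modes after Grimme, 1 M) at ωB97M-V/def2-TZVP//B3LYP-D3(BJ)/def2-SVP in the gas phase.

How far apart do the two zeros lie? Counted from the complex of the two partners the barrier in electronic energy at B3LYP-D3(BJ)/def2-SVP in the gas phase is 5.3 kcal/mol higher than counted from the separated molecules. One caution: in a basis of this size each partner borrows the other's basis functions once the two are close, which lowers the complex and the transition state by a few kcal/mol against the separated molecules (basis-set superposition).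

Where does the step lead? The step has a reaction energy that comes to -19.7 kcal/mol between the minima at the two ends of the path, in electronic energy at ωB97M-V/def2-TZVP//B3LYP-D3(BJ)/def2-SVP in the gas phase. The path also has a reaction energy that comes to -21.8 kcal/mol between the minima at the two ends of the path, in electronic energy at B3LYP-D3(BJ)/def2-SVP in the gas phase.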